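A: How high is the barrier for this ring to move?

B: Look at the drawing before any energy. `[n:9]1(cncc1)[C@H:4]1[CH:2]([C@@H:1]([CH2:7][CH2:8][CH2:6]1)[n:3]1ccnc1)[O:10][c:5]1c(F)cc(cc1)[N+]([O-])=O` The neural network potential OrbMol v2 supplied the geometries and energies.

A: I read a six-membered carbon ring, running C2-C1-C7-C8-C6-C4 and closing back to C2. C2 bears O10, and O10 leads on to a benzene ring at C5. That benzene ring carries a fluorine beside C5 and a nitro group opposite C5. C1 and C4 flank C2, and each holds an imidazole ring, C1 through N3 and C4 through N9. C7, C8 and C6 carry hydrogens alone, and they form the bare side of the ring.

B: No bond forms or breaks here, and start and end share one drawing. All the action lies in the shape of those six ring atoms. The motion is a cyclohexane ring leaving its chair.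

A: How do the three ring substituents stand at the start?

B: In the chair, O10 on C2 is equatorial, N3 on C1 is axial and N9 on C4 is equatorial. The path starts from this chair, which need not be the lower one.

A: Where does the ring go from there, and how puckered is it along the way?

B: A chair lies at the start and a twist-boat at the end. At the saddle point the total pucker of the ring comes to 0.58 Å; it is 0.60 Å in the chair and 0.76 Å in the twist-boat.

A: Does the aryl ether arm stay still during all this?

B: O10-C2 turns as well on the way.

A: Now the energies, please.

B: Gas-phase electronic energy is meant, counted from the starting minimum. The path takes a climb of 8.8 kcal/mol to the saddle point. The path was followed from one starting conformer. The step ends 5.4 kcal/mol above its start, leaving a barrier of 3.4 kcal/mol for the way back.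

A: Which reference level stands behind these energies?

B: The potential was trained to match ωB97M-V/def2-TZVPD.

A: Does this path complete the flip of the ring?

B: This is the first leg of a ring inversion; the way on to the other chair was not computed.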